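Two bonds have to break in `COC(=O)C[C@:1]12[C@@H](C)C[C@H:5]([N:9]=[N:2]1)[N:8]=[N:4]2>>COC(=O)C[C:1]1=[N:2][N:9]=[CH:5]C[C@@H]1C.[N:8]#[N:4]`: C1-N4 and N8-C5. The step drawn here, read from left to right, is a retro-Diels-Alder loss of dinitrogen from the bridged adduct of an azine and an alkene or allene. In the reactant, C1 and C5 are linked by three bridges of two atoms each: one of nitrogen atoms N2 and N9, one of nitrogen atoms N4 and N8, and one of two carbons, of which the carbon bonded to C1 bears a methyl group. C1 also carries the side chain with the ester group. Breaking C1-N4 and N8-C5 releases N4 and N8 as a separate molecule, and N4-N8 ends as its triple bond. In the ring that stays behind, C1-N2 rises to a double bond, C5-N9 rises to a double bond, and N9-N2 drops to a single bond.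

How high is the saddle point between the bridged adduct and these two products? Which number describes that height when the kind of energy changes, and from which point is it counted?

To begin, energies are given in electronic energy at ωB97M-V/def2-TZVP//B3LYP-D3(BJ)/def2-SVP in the gas phase and a barrier is counted from the reactant at its lowest located minimum, unless something else is named. The calculation places the saddle point at a 13.0 kcal/mol barrier in electronic energy above the reactant at its lowest located minimum at ωB97M-V/def2-TZVP//B3LYP-D3(BJ)/def2-SVP in the gas phase. Next comes an 11.1 kcal/mol barrier in electronic energy with zero-point energy above the reactant at its lowest located minimum at ωB97M-V/def2-TZVP//B3LYP-D3(BJ)/def2-SVP in the gas phase. Going on from there, the series reaches an 11.4 kcal/mol barrier in enthalpy above the reactant at its lowest located minimum at ωB97M-V/def2-TZVP//B3LYP-D3(BJ)/def2-SVP in the gas phase. Free energy is the kind after that, and the harmonic treatment yields a 10.7 kcal/mol barrier in free energy (harmonic, 1 atm) above the reactant at its lowest located minimum at ωB97M-V/def2-TZVP//B3LYP-D3(BJ)/def2-SVP in the gas phase.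

The treatment of low modes after Grimme places each vibration's entropy between that of a harmonic oscillator and that of a free rotor, closer to the rotor the softer the vibration, and keeps zero-point energy and enthalpy harmonic. With that treatment, the count arrives at a 10.8 kcal/mol barrier in free energy (low modes after Grimme, 1 atm) above the reactant at its lowest located minimum at ωB97M-V/def2-TZVP//B3LYP-D3(BJ)/def2-SVP in the gas phase. The standard state is the remaining variable here. The harmonic treatment at the other standard state gives a 10.7 kcal/mol barrier in free energy (harmonic, 1 M) above the reactant at its lowest located minimum at ωB97M-V/def2-TZVP//B3LYP-D3(BJ)/def2-SVP in the gas phase. The low-mode treatment at that standard state gives a 10.8 kcal/mol barrier in free energy (low modes after Grimme, 1 M) above the reactant at its lowest located minimum at ωB97M-V/def2-TZVP//B3LYP-D3(BJ)/def2-SVP in the gas phase.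

Now the starting point of the count. The path has a zero of its own at its reactant end, and the count from there comes to a 13.0 kcal/mol barrier in electronic energy above the minimum at the reactant end of the path at ωB97M-V/def2-TZVP//B3LYP-D3(BJ)/def2-SVP in the gas phase.

What remains is where the step leads: to a six-membered ring and free dinitrogen. The step shows a reaction energy of -34.0 kcal/mol in electronic energy between the minima at the two ends of the path at B3LYP-D3(BJ)/def2-SVP in the gas phase. It also shows a reaction energy of -36.9 kcal/mol in electronic energy between the minima at the two ends of the path at ωB97M-V/def2-TZVP//B3LYP-D3(BJ)/def2-SVP in the gas phase.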